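The groups at the reacting atoms can be read off the reaction as drawn: `[CH:9]#[N+:1][S-:6].C[C:2]#[C:5]C>>C[c:2]1[cH:9][n:1][s:6][c:5]1C`. As drawn, from left to right, this step is a 1,3-dipolar cycloaddition of a nitrile sulfide to an alkyne. The nitrile sulfide `[CH:9]#[N+:1][S-:6]` is a chain of three heavy atoms, C9, N1 and S6. C9 carries one hydrogen and no other substituent, and a triple bond joins it to N1. N1 carries the formal positive charge and has no group of its own: its only neighbours are C9 and S6. S6 carries the formal negative charge and is bonded to N1 alone. The two ends of this chain are C9 and S6, and N1 stands between them. The alkyne `C[C:2]#[C:5]C` has a triple bond C2-C5, with one methyl group on C2 and one on C5. These two methyl groups are the only substituents of the molecule, and their carbons stand outside the bonds that change. C2 and C5 bear the same group, so the two ways of joining the ends of the chain to the alkyne give one and the same product. Two bonds form, both between the molecules: C9-C2 joins the carbon end of the nitrile sulfide to one alkyne carbon, and S6-C5 joins the sulfur end to the other. No bond breaks. C9-N1 is a triple bond in the drawn reactant and a double bond in the product written with alternating double bonds, and the same is true of C2-C5. The product `C[c:2]1[cH:9][n:1][s:6][c:5]1C` is a neutral five-membered ring of C2, C9, N1, S6 and C5, with nitrogen and sulfur as neighbours; C2 and C5 each keep their methyl group, and C9 keeps its hydrogen. Counted from the separated molecules; in this class two molecules meet at the saddle point; all at B3LYP-D3(BJ)/def2-SVP, geometries and harmonic frequencies too, as ideal gases at 298.15 K and 1 atm each. The Gibbs free energy of activation is the electronic barrier plus the changes in zero-point energy and thermal enthalpy, plus the entropy term, which is minus the temperature times the change in entropy. In electronic energy 9.5 kcal/mol, in free energy 21.0 kcal/mol: this reaction's correction comes to +11.5 kcal/mol. By itself the entropy term is +11.0 kcal/mol: two molecules that moved freely are one unit at the saddle point, and that motion is now vibration. 337 reactions of the class are counted: their median correction is +12.0 kcal/mol, and four of five run from +10.6 kcal/mol to +13.8 kcal/mol; here it lies inside that range. A margin of 1.8 kcal/mol around the electronic barrier plus 12.0 kcal/mol took in at least four in five of these reactions: keep it for a further reaction. For this reaction the sum is 21.5 kcal/mol, the computed barrier 21.0 kcal/mol: a gap of 0.5 kcal/mol, inside the margin.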